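`C=C[C:7]#[N+:2][O-:1].COC[C:4](C)=[S:8]>>C=C[C:7]1=[N:2][O:1][C@:4](C)(COC)[S:8]1`

`C[C:7]#[N+:2][O-:1].COC[C:4](C)=[S:8]>>COC[C@:4]1(C)[O:1][N:2]=[C:7](C)[S:8]1`

The pair shown is made of two reactions of a single class: from left to right as drawn, a 1,3-dipolar cycloaddition of a nitrile oxide to a thiocarbonyl group each time.

One change separates the two: the vinyl member has a vinyl group on C7 where the methyl member has a methyl group. The left-hand side holds two molecules each time. One is the nitrile oxide, with C7 triply bonded to N2, a positive formal charge on N2 and a negative one on O1. The other is the same thiocarbonyl partner in both members: C4 is double-bonded to S8 and carries a methyl group and a methoxymethyl group. The right-hand side holds one molecule each time, with a ring of five atoms, running C7, N2, O1, C4, S8 and back to C7, and the formal charges are gone. Same bond changes in both members: C7-S8 forms and O1-C4 forms. S8-C4 drops to a single bond, and the triple bond C7-N2 is a double bond on the right. Now the changed group, which sits directly on C7, an atom whose bonds change. On the left, C7 holds it beside the triple bond to N2. On the right, C7 is a ring atom and holds it beside the double bond to N2 and the new bond to S8.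

Two reaction energies within 1.0 kcal/mol of each other are too close to call; otherwise the more negative one is named as the lower; one definition serves both members: right-hand side less left-hand side, taken between the separate, relaxed molecules of the two sides; neither the kind of energy nor the level changes: each number is an electronic reaction energy at B3LYP-D3(BJ)/def2-SVP; structures are not part of the comparison: reactants and products are the gas-phase ones in both media.

In the gas phase the reaction energy of the vinyl member is -42.1 kcal/mol and that of the methyl member -42.1 kcal/mol, one and the same value to the tenth: no lower member is named.

In a conductor-like polarizable continuum model of acetonitrile the vinyl member shows a reaction energy of -39.9 kcal/mol, the methyl member one of -38.8 kcal/mol: a difference of 1.1 kcal/mol, and the vinyl member lies lower.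

The difference, the methyl member's reaction energy less the vinyl member's, is what a formal exchange would cost or give: the methyl member's reaction forwards together with the vinyl member's backwards.

On going from the gas phase to the conductor-like model of acetonitrile the reaction energy of the vinyl member shifts by +2.2 kcal/mol, the one of the methyl member by +3.3 kcal/mol; the difference between the two changes by 1.1 kcal/mol, from 0.0 kcal/mol to +1.1 kcal/mol.

For 83 pairs from 59 reactions of the class, one reaction energy shifts by 2.1 kcal/mol and a pair's difference by 0.2 kcal/mol (median sizes); in eight pairs out of ten the difference changes by 0.9 kcal/mol at most; of 55 pairs with a lower member in the gas phase, that member is still the lower in the conductor-like model of acetonitrile in 53, the other one in none, and the call is too close in 2; this pair was itself counted.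

Looking ahead to the next pair of this class, no correction is applied: the difference in the gas phase is taken over in the conductor-like model of acetonitrile, and eight times out of ten that misses by 0.9 kcal/mol or less; the lower member stays the lower in 53 of 55 pairs that can be ranked; single reaction energies are shifted at least twice as much, 2.1 kcal/mol against 0.2 kcal/mol in the median; what is measured is the change of medium, not the error of the continuum model.

This pair's own difference changes by 1.1 kcal/mol between the two settings, outside the rule's 0.9 kcal/mol; the call is too close in the gas phase; in the conductor-like model of acetonitrile the lower reaction energy belongs to the vinyl member.

How often such an estimate holds was counted on some computed cases of the class; for further cases it may hold less often.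

With the geometries unchanged, a better level, ωB97M-V/def2-TZVP, gives gas-phase reaction energies of -49.6 kcal/mol for the vinyl member and -48.5 kcal/mol for the methyl member. By those values the vinyl member has the lower reaction energy.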